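Take nothing on trust, and begin with the drawing alone. One partner is `CC(C)/[CH:7]=[N+:5](/C)[CH2-:9]`. Its C7 carries one hydrogen and an isopropyl group, and C7 is drawn doubly bonded to N5. N5 bears a methyl group and a formal positive charge. N5 is also bonded to C9, a methylene end with a formal negative charge. Besides N5, C9 carries only hydrogen. The other partner is `N#CC[N:3]=[CH2:4]`. Its C4 is a methylene end, doubly bonded to N3, and besides N3 it too carries only hydrogen. N3 bears the cyanomethyl group, in which one methylene carbon stands between N3 and the cyano group.

The reaction as drawn is `CC(C)/[CH:7]=[N+:5](/C)[CH2-:9].N#CC[N:3]=[CH2:4]>>CC(C)[C@@H:7]1[N:5](C)[CH2:9][N:3](CC#N)[CH2:4]1`. The step drawn here, read from left to right, is a 1,3-dipolar cycloaddition of an azomethine ylide to an imine.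

Two bonds form, C7-C4 and C9-N3. C7-N5 drops to a single bond, and C4-N3 drops to a single bond. The ring of the drawn product has five atoms, in the sequence C7, N5, C9, N3, C4. The cyanomethyl group stays on N3, the methyl group stays on N5, and the isopropyl group stays on C7. Everything else has to come from the calculation. Unless something else is named, barriers are counted from the complex of the two partners and given in electronic energy, in the gas phase, at B3LYP-D3(BJ)/def2-SVP. The charges are IAO charges and the bond orders are of Wiberg's kind, in the IAO basis.

Start with the atoms that must find new partners. How far apart do C7 and C4 stand, and C9 and N3, near the start of the stretch? At 1% of the stretch of the path in which the bonds change, the electronic energy at B3LYP-D3(BJ)/def2-SVP in the gas phase is 0.9 kcal/mol above the complex of the two partners, with C7-C4 at 2.66 Å (bond order 0.12), C9-N3 at 2.87 Å (0.08).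

Now the saddle point, which a careful reader wants located. Where on the stretch does it lie? The transition state is reached at 34% of the stretch of the path in which the bonds change.

What does it cost to reach that saddle point from the complex? The calculation gives a 3.0 kcal/mol barrier in electronic energy above the complex of the two partners at B3LYP-D3(BJ)/def2-SVP in the gas phase. Beside it stands a 4.4 kcal/mol barrier in electronic energy above the complex of the two partners at ωB97M-V/def2-TZVP//B3LYP-D3(BJ)/def2-SVP in the gas phase.

How far have C7-C4 and C9-N3, the two forming bonds, come at that saddle point? Early or late is judged here by the bond orders: on average the two forming bonds have come 25% of their way at the transition state (early under 40%, late over 60%), which makes it early; the place on the way, in per cent of the stretch, is a second measure. Along the path the bonds change in one stage.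

Stay with C7-C4 and C9-N3 and ask again: what do these two bonds show further along the stretch? At 74% of the stretch of the path in which the bonds change, the electronic energy at B3LYP-D3(BJ)/def2-SVP in the gas phase is 17.7 kcal/mol below the complex of the two partners, with C7-C4 at 1.74 Å (bond order 0.87), C9-N3 at 2.02 Å (0.65). From the point at 74% of that stretch the energy has 33.7 kcal/mol yet to fall to the minimum at the product end of the path. Computed for the step is a -51.4 kcal/mol reaction energy in electronic energy between the minima at the two ends of the path at B3LYP-D3(BJ)/def2-SVP in the gas phase.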